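`CC(C)/[CH:6]=[CH:9]/[CH2:5][SiH3:8]`

In the reactant, an isopropyl group sits on the alkene carbon C6 and a silyl group on the methylene carbon C5, which is bonded to the alkene carbon C9: `CC(C)/[CH:6]=[CH:9]/[CH2:5][SiH3:8]>>CC(C)[C@H:6]([CH:9]=[CH2:5])[SiH3:8]`. As drawn, from left to right, this step is a 1,3-silyl shift of an allylsilane. The three carbons C6, C9 and C5 form an unbranched chain in the reactant, with a double bond between C6 and C9 and a single bond between C9 and C5. The double bond is drawn trans, with the isopropyl group on C6 across it from C5. Each alkene carbon carries one hydrogen, and C5 carries two. The isopropyl group is joined to C6 through its central carbon, which bears two methyl groups and one hydrogen; that group lies outside the set of bonds that change. The silicon atom Si8 carries three hydrogens and has C5 as its sole carbon neighbour. As drawn, the reactant has no stereocentre. At silicon, one bond breaks and one forms: Si8-C5 breaks, and the new bond is Si8-C6. Along the carbon chain, C5-C9 rises to a double bond and C9-C6 drops to a single bond. No bond to hydrogen stands among the changes, and reactant and product are isomers. In the product, C5 and C9 make up a vinyl group with C5 as its methylene end, and C6 bears hydrogen, silyl, isopropyl and vinyl groups. These four different groups make C6 a stereocentre, drawn as a single configuration. Electronic energies in the gas phase, barriers from the reactant at its lowest located minimum; both levels on geometries from B3LYP-D3(BJ)/def2-SVP. This step's barrier reads 47.3 kcal/mol at M06-2X/def2-TZVP and 48.7 kcal/mol at ωB97M-V/def2-TZVP, a move by +1.4 kcal/mol. The class's own record, 135 steps computed alike: a median move of +1.6 kcal/mol, eight of ten from +1.1 kcal/mol to +2.0 kcal/mol: this step lies inside that span. A next step of this class computed alike: its barrier at M06-2X/def2-TZVP plus the class's median, give or take 0.5 kcal/mol, is what to expect at ωB97M-V/def2-TZVP: it held in eight of ten or more of these steps. For this step the sum is 48.9 kcal/mol and the barrier at ωB97M-V/def2-TZVP 48.7 kcal/mol: 0.2 kcal/mol apart, within the allowance; with nothing added the two barriers lie 1.4 kcal/mol apart; this step is itself among the 135 steps counted.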